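Question: for the addition of `N/[CH:3]=[CH:2]/[OH:4]` to `[CH2:5]=[CH:6]C` giving `CC(C)C(N)C=O`, how high is the barrier at each level applied to it, and how does the number move from level to level?

At the saddle point the reacting atoms form a ring of six: O4, H4, C5, C6, C3 and C2. Written with labels, the step is `N/[CH:3]=[CH:2]/[OH:4].C[CH:6]=[CH2:5]>>C[CH:6]([CH3:5])[CH:3](N)[CH:2]=[O:4]`. The hydroxyl group of the enol carries H4 on O4, and O4 sits on C2, which is doubly bonded to C3, the carbon that bears the amino group. Propene offers its methylene end C5 and the neighbouring C6, which bears the methyl group. Going round the ring, O4-H4 breaks and C5-H4 forms, so the hydrogen passes from oxygen to the methylene carbon. C3-C6 forms and joins the two molecules. C2-O4 rises to a double bond, which gives the aldehyde group of the product. C3-C2 drops to a single bond, and C6-C5 drops to a single bond as well. Three bonds are thus made or strengthened and three are broken or weakened, all within the same ring.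

Two things are open. How high does the saddle point stand above the two separated molecules? How does that height change when the same structures are evaluated at another level?

On conventions, what follows is electronic energy at B3LYP-D3(BJ)/def2-SVP in the gas phase wherever nothing else is named, with each barrier counted from the separated molecules. The saddle point and the minima were optimised at B3LYP-D3(BJ)/def2-SVP, and the other levels are single points on those structures. The calculation shows that the barrier in electronic energy above the separated molecules in the gas phase, always with the saddle point and the minima on both sides as optimised at B3LYP-D3(BJ)/def2-SVP, comes to 13.3 kcal/mol at B3LYP-D3(BJ)/def2-SVP, 19.6 kcal/mol at B3LYP/def2-SVP and 22.0 kcal/mol at M06-2X/def2-TZVP.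

Next come the shifts against the geometry's own level, in the same order. The calculation shows that going from B3LYP-D3(BJ)/def2-SVP to B3LYP/def2-SVP//B3LYP-D3(BJ)/def2-SVP, in electronic energy in the gas phase, raises the barrier, counted from the separated molecules, by 6.3 kcal/mol. Likewise, going from B3LYP-D3(BJ)/def2-SVP to M06-2X/def2-TZVP//B3LYP-D3(BJ)/def2-SVP, in electronic energy in the gas phase, raises the barrier, counted from the separated molecules, by 8.6 kcal/mol.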